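What did the forecaster think on first seeing these two structures? The forecaster pictured a carbon that wanders across a ring. Let me show you the structures before we go on with that reasoning. The reactant is `C=[C:8]1O[CH:2]=[C:5](C)[N:1]1N`, a ring of five atoms in which C8 is bonded to the ring oxygen, to N1 and to a methylene group outside the ring. N1 bears an amino group, C5 bears a methyl group, and C2 sits between C5 and the oxygen. The product is `C=[C:8]1O[CH:2]1/[C:5](C)=[N:1]/N`. Read the two side by side and you can see what has to happen. The bond N1-C8 breaks. The bond C8-C2 forms, so a ring of three atoms closes out of C8, the oxygen and C2. The bond C5-C2 drops to a single bond, and N1-C5 rises to a double bond.

Now back to the forecaster. It reasoned that the oxygen would act as a tether and would keep C8 close to C2 during the shift. The forecaster judged the product to be much less stable than the reactant. It thought that the small ring with its outside double bond would be costly to build, and that the conjugation of the five-membered ring would be given up. The forecaster assumed that the amino group on N1 and the methyl group on C5 would help only slightly. It also thought that some delocalization over the methylene carbon, C8 and the oxygen might ease the passage a bit. A demanding climb was therefore expected. And where on the path should the saddle point lie? The forecaster argued that a product so much less stable should pull the transition state toward the product side. It expected the new bond to be fairly short there already, and it expected the old bond to be considerably stretched.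

So much for reasoning from the drawing alone; now let us go through the calculated path one item at a time. In the calculation, the path runs in one stage. The reacting atoms C8, C2, C5 and N1 form a ring of four atoms at the saddle point, which has a single imaginary frequency of 647i cm-1.

How long is the new bond there? The optimised structure has C8-C2 at 1.79 Å at the transition state, and it ends with C8-C2 at 1.44 Å at the product end of the path. On this length, the blind forecast of 1.95 Å for C8-C2 at the transition state is 0.16 Å longer than the calculated value.

And the bond that is given up? It starts with N1-C8 at 1.40 Å at the reactant end of the path, and the saddle point shows N1-C8 at 2.04 Å at the transition state. The forecast of 2.05 Å for N1-C8 is 0.01 Å longer than the calculated value and counts as a hit.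

Lengths are one way to look at a bond; how much bonding is left in it is another. A word on terms before we go there: by bond order is meant the Wiberg bond order in the IAO basis, by charge the IAO charge, at B3LYP-D3(BJ)/def2-SVP. The calculation finds a C8-C2 bond order of 0.50 at the transition state and an N1-C8 bond order of 0.37. The two bonds that only change their order stand at an N1-C5 bond order of 1.49 and a C5-C2 bond order of 1.28. How far along is each of the two main bonds? In the computed bond orders, C8-C2 has covered 49% of the way to its product bond order, and N1-C8 has covered 66% of the way to its product bond order. Over the pair, the two forming and breaking bonds have made 58% of their change in bond order on average, and the four changes come with a synchronicity of 0.85 at the transition state. Where does that put the saddle point on the path? As to its place, the blind forecast that the transition state would be late does not hold: the saddle point is central.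

What remains is the energy, and you need the convention for it: the level is ωB97M-V/def2-TZVP//B3LYP-D3(BJ)/def2-SVP in the gas phase and the energies are given in electronic energy, unless something else is named; a barrier is counted from the minimum at the reactant end of the path. The two ends of the path are separated by a reaction energy of 26.3 kcal/mol in electronic energy between the minima at the two ends of the path at ωB97M-V/def2-TZVP//B3LYP-D3(BJ)/def2-SVP in the gas phase. How high is the climb between them? The computed path has a barrier of 78.1 kcal/mol in electronic energy above the minimum at the reactant end of the path at ωB97M-V/def2-TZVP//B3LYP-D3(BJ)/def2-SVP in the gas phase. For that height, the blind forecast of 45.0 kcal/mol for the barrier in electronic energy above the minimum at the reactant end of the path at ωB97M-V/def2-TZVP//B3LYP-D3(BJ)/def2-SVP in the gas phase lies 33.1 kcal/mol under the calculated value.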